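On seeing `c1c2c(c(-c3oc(cc3)COC[C:9]#[CH:6])nn2Cc2ccccc2)ccc1.COc1ccc([N:3]=[N+:8]=[N-:1])cc1>>[cH:6]1[n:1][n:8][n:3](-c2ccc(cc2)OC)[c:9]1COCc1ccc(-c2c3c(cccc3)n(Cc3ccccc3)n2)o1` the forecaster thought of both new bonds forming in one step with no intermediate. This is a cycloaddition of an azide to a terminal alkyne that gives the 1,5-triazole. The forecaster had the drawings, the bonds that change, the method and what was asked, but no number.

The drawing can be read directly. C6 carries the hydrogen of the alkyne. C9 carries the chain with the ether oxygen, and that chain runs on to a furan ring and an indazole. N1 is the terminal nitrogen of the azide, N8 is the middle one, and N3 sits on the anisyl ring. Two bonds form, C6-N1 and C9-N3, and these close a five-membered ring made of N3, N8, N1, C6 and C9.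

The forecaster reasoned that the cost would come mainly from bending the azide and the alkyne out of linearity. The forecaster judged that early orbital interaction would repay this only in part. It thought the ether oxygen would have a slight effect on the alkyne. The forecaster assumed the furan and the indazole would be too far off to act electronically. The forecaster expected the methoxy group to change the barrier little with no strongly polarised alkyne present. It reasoned that the partners would stick together before reacting, and that losing part of this stabilisation at the tightly oriented transition state would add to the barrier. The forecaster expected the orientation drawn here to raise the barrier slightly.

For the new bonds, the forecaster pictured a modest difference between the two. It reasoned that N1 would be open and would carry much of the nucleophilic character, mistaking N1 for the nucleophilic end, which in an azide is the substituted nitrogen, here N3. The forecaster thought C6 would be open too, so C6-N1 should be the more advanced bond. The forecaster expected C9-N3 to be the less advanced one. It argued that contact between the propargylic chain and the anisyl ring should hold that bond back, and, from its mistake about the nucleophilic end, that N3 should be less reactive in this sense.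

Both energies and geometries were taken from OrbMol v2 (a neural network potential). The potential was fitted to ωB97M-V/def2-TZVPD. A small network taught on similar steps at the potential's target DFT level corrected geometries and energies alike. Numbers mean gas-phase electronic energy, measured from the complex of both partners.

The step faces a 21.1 kcal/mol barrier. The blind forecast of 22.0 kcal/mol for the barrier lies 0.9 kcal/mol over the calculated value. For the whole step the computation gives a -72.7 kcal/mol reaction energy, from one end of the path to the other. Just one starting conformer and arrangement of the partners was followed.

Now the bonds themselves. GFN2-xTB provided the Wiberg bond orders and the charges. The alkyne part has C6-C9 with a bond order of 2.60 in the transition structure. The azide part has N3-N8 with a bond order of 1.46 and N8-N1 with a bond order of 2.06. The two new bonds show C6-N1 with a bond order of 0.28 and C9-N3 with a bond order of 0.23.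

For scale, the product has C6-N1 measuring 1.35 Å at the path's product end and C9-N3 measuring 1.36 Å at the product end of the path. The optimised saddle point shows C6-N1 at 2.13 Å. The guess of 2.05 Å for C6-N1 is 0.08 Å shorter than the calculated value. The other new bond comes in with C9-N3 measuring 2.15 Å at the saddle point. The forecast of 2.27 Å for C9-N3 is 0.12 Å longer than the calculated value.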